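Student: When `[CH:9]#[N+:8][NH-:4]` adds to `[CH2:3]=[C:2](C)[Si](C)(C)C`, how do the two new bonds come into being along the path, and how high is the climb?

Tutor: Start with the ring of atoms in which the bonds change. Going round it, you meet C9, N8, N4, C3 and C2, five atoms, and the labelled reaction shows where each one sits: `[CH:9]#[N+:8][NH-:4].C[Si](C)(C)[C:2](C)=[CH2:3]>>C[Si](C)(C)[C@@:2]1(C)[CH:9]=[N:8][NH:4][CH2:3]1`. Three of these atoms belong to the small partner `[CH:9]#[N+:8][NH-:4]`. There C9 is the carbon end carrying one hydrogen, N8 is the central nitrogen with the formal positive charge, and N4 is the terminal nitrogen with one hydrogen and the formal negative charge. The other two atoms belong to the alkene `C[Si](C)(C)[C:2](C)=[CH2:3]`. C2 carries both the methyl group and the trimethylsilyl group, while C3 is the plain methylene end.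

Now read off what has to happen to reach `C[Si](C)(C)[C@@:2]1(C)[CH:9]=[N:8][NH:4][CH2:3]1`. C9-C2 forms, and N4-C3 forms, so the chain of three atoms is tied to the alkene at both of its ends and a ring closes. Inside the small partner, C9-N8 is drawn triple at the start and drops to a double bond. In the alkene, C2-C3 drops to a single bond. The formal charges on the two nitrogen atoms are gone in the product, and C2 has become a carbon with four different neighbours.

That leaves several things open. Does the path have a resting place on the way? Where on it does the transition state lie? How far has each of the two new bonds come at that point? And how high is the barrier?

Two conventions are needed before any number. For what follows, the bond orders are of Wiberg's kind, in the IAO basis and the charges are IAO charges. Also, energies are given in electronic energy at B3LYP-D3(BJ)/def2-SVP in the gas phase, unless something else is named, and a barrier is counted from the complex of the two partners.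

On the question of a resting place, the path runs in one stage. Now walk along it from the reactant end and keep your eyes on the two gaps, from C9 to C2 and from N4 to C3. As for the summit, the transition state comes at 34% of the stretch of the path in which the bonds change. Look at the two gaps exactly there: 34% into the stretch of the path in which the bonds change, the electronic energy at B3LYP-D3(BJ)/def2-SVP in the gas phase stands at 11.9 kcal/mol above the complex of the two partners; C9-C2 is 2.34 Å long (bond order 0.25), N4-C3 is 2.37 Å long (0.24). Comparing the two new bonds, at the transition state, C9-C2 and N4-C3 are about equally far along. As for the character of this summit, judged by how far the bond changes have come, the transition state is early.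

So the height of the climb is an 11.9 kcal/mol barrier in electronic energy above the complex of the two partners at B3LYP-D3(BJ)/def2-SVP in the gas phase. Energies taken on the same geometries with the second method give a 12.7 kcal/mol barrier in electronic energy above the complex of the two partners at ωB97M-V/def2-TZVP//B3LYP-D3(BJ)/def2-SVP in the gas phase.

You may also ask where each new bond passes the midpoint of its change. For the carbon-carbon link, C9-C2 reaches half of its change at 52% of the stretch of the path in which the bonds change. For the nitrogen-carbon link, N4-C3 reaches half of its change at 54% of that stretch.

Now move on past the summit toward the product end and look again at the same two distances, their bond orders, and where the energy stands relative to the starting complex. In the calculation, 74% into the stretch of the path in which the bonds change, the electronic energy at B3LYP-D3(BJ)/def2-SVP in the gas phase stands at 11.6 kcal/mol below the complex of the two partners; C9-C2 is 1.85 Å long (bond order 0.78), N4-C3 is 1.95 Å long (0.73).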